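Which bonds change in `O=[C:3]=[CH:7]/[CH:6]=[C:5](/c1ccc(Cl)cc1)[CH:1]=[CH2:2]>>O=[C:3]1[CH2:2][CH:1]=[C:5](c2ccc(Cl)cc2)[CH:6]=[CH:7]1`, and what does the barrier of this step come to? As drawn, from left to right, this step is a six-electron ring closure of a dienylketene to a cyclohexa-2,4-dienone. In the reactant, C3 is the central carbon of the ketene: it carries the oxygen and is double-bonded to C7, which bears one hydrogen. C7 is joined by a single bond to C6, and C6 is double-bonded to C5. Besides C6, C5 carries the para-chlorophenyl group and a vinyl group made up of C1 and C2, with C2 as its terminal methylene end. The open chain runs from C3 through C7, C6, C5 and C1 to C2, and its two end carbons are the ones that meet. C3-C2 forms and closes the ring. C3-C7 drops to a single bond, C6-C5 drops to a single bond, and C1-C2 drops to a single bond. C7-C6 rises to a double bond, and C5-C1 rises to a double bond. The product `O=[C:3]1[CH:7]=[CH:6][C:5](c2ccc(Cl)cc2)=[CH:1][CH2:2]1` is a six-membered cyclic ketone. In it, C3 is the carbonyl carbon, bonded to C2 and C7, and C2 is a ring methylene. Both barriers are electronic energies in the gas phase, counted from the minimum at the reactant end of the path, on geometries from B3LYP-D3(BJ)/def2-SVP. 6.8 kcal/mol at B3LYP-D3(BJ)/def2-SVP, 7.8 kcal/mol at B3LYP-D3(BJ)/def2-TZVP: this step's barrier moves by +1.0 kcal/mol between the two. Among the 62 steps of its class computed alike the median move is +1.0 kcal/mol; between +0.8 kcal/mol and +1.2 kcal/mol lie eight of ten: this step lies inside that span. Take the barrier at B3LYP-D3(BJ)/def2-SVP of a next step computed alike and add the median of its class; the barrier at B3LYP-D3(BJ)/def2-TZVP should lie within 0.2 kcal/mol of that: of the steps counted, eight of ten or more bear that out. Left as it stands, this step's 6.8 kcal/mol at B3LYP-D3(BJ)/def2-SVP lies 1.0 kcal/mol from its barrier at B3LYP-D3(BJ)/def2-TZVP; the class's median added gives a sum of 7.8 kcal/mol, 0.0 kcal/mol away: within the allowance. This step belongs to the 62 steps counted.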